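`COc1cccc(CC[S@@H+:3][SiH2-:5])c1>>COc1cccc(CC[S:3][SiH3:5])c1`

`COc1ccc(CC[S@@H+:3][SiH2-:5])cc1>>COc1ccc(CC[S:3][SiH3:5])cc1`

One class holds both reactions shown: taken from left to right as drawn, either one is a shift of a hydrogen from sulfur to silicon in the Lewis adduct of a silylene with a single thiol molecule, the second half of the insertion into the S-H bond, computed in the gas phase.

Both the 3-methoxyphenyl member and the 4-methoxyphenyl member have the same reacting end, a sulfur S3 joined to a silicon Si5 and to the hydrogen H3. On the left-hand side of each reaction, S3 carries a formal positive charge and bears H3, Si5 and a two-carbon chain that ends at the benzene ring. Si5 carries a formal negative charge and two hydrogens of its own. On the right-hand side neither atom bears a formal charge: S3 has two bonds, one to Si5 and one to the chain, and Si5 has three hydrogens, the former H3 among them. The Si5-H3 bond forms, and the S3-H3 bond breaks. The one group changed is the methoxy group on the ring, and it keeps its place from left to right in each reaction. In the 3-methoxyphenyl member it stands meta to the ring carbon bearing the chain; in the 4-methoxyphenyl member it stands para to that carbon. In both members it sits on no atom whose bonds change and next to none: the ring and the two chain carbons lie between it and S3.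

Both reaction energies are defined alike: the difference between the reactant and the product, each at its lowest located minimum, with the left-hand side subtracted; the level B3LYP-D3(BJ)/def2-SVP and electronic energy are common to the four reaction energies; lower means further towards the negative; at 1.0 kcal/mol or less apart, two reaction energies are too close to call; in the solvent model no structure is relaxed again: reactants and products stand as optimised in the gas phase.

For the reaction energy in the gas phase the calculation returns -43.9 kcal/mol for the 3-methoxyphenyl member and -41.9 kcal/mol for the 4-methoxyphenyl member; the two differ by 2.0 kcal/mol, with the 3-methoxyphenyl member the lower.

The 3-methoxyphenyl member has a reaction energy of -39.6 kcal/mol in a conductor-like polarizable continuum model of acetonitrile, the 4-methoxyphenyl member one of -38.6 kcal/mol; with a difference of 1.0 kcal/mol no lower member is named.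

On paper, the 4-methoxyphenyl member's reaction forwards and the 3-methoxyphenyl member's backwards add up to an exchange, whose energy is the 4-methoxyphenyl member's reaction energy less the 3-methoxyphenyl member's.

The 3-methoxyphenyl member's reaction energy shifts by +4.3 kcal/mol between the gas phase and the conductor-like model of acetonitrile; the 4-methoxyphenyl member's shifts by +3.3 kcal/mol; the difference between the two changes by 1.0 kcal/mol, from +2.0 kcal/mol to +1.0 kcal/mol.

In this class, where 123 pairs of 117 reactions are counted, this change of medium shifts a reaction energy by 4.3 kcal/mol and the difference within a pair by 0.5 kcal/mol, median sizes; in eight pairs out of ten the difference changes by at most 0.9 kcal/mol; 60 pairs can be ranked in the gas phase, and in the conductor-like model of acetonitrile the ranking is unchanged in 38, reversed in none and lost, as too close, in 22; the pairs counted for the class include this pair.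

In the case of one more pair from this class, estimate the difference in the conductor-like model of acetonitrile by the one in the gas phase; eight times out of ten the two lie within 0.9 kcal/mol; the ranking is kept in 38 of 60 ranked pairs; single reaction energies are shifted at least twice as much, 4.3 kcal/mol against 0.5 kcal/mol in the median; what is measured is the change of medium, not the error of the continuum model.

Carried over unchanged, this pair's difference would be off by 1.0 kcal/mol, outside the 0.9 kcal/mol allowed; the 3-methoxyphenyl member lies lower in the gas phase, while in the conductor-like model of acetonitrile no lower member can be named.

How often such an estimate holds was counted on some computed cases of the class; for further cases it may hold less often.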